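The forecaster saw the two structures, the bonds that change, the level and the medium. It saw no energy, no length and no charge from the calculation, and it had to reason from the drawing alone.

The drawing is this: `N#CC[C:5](CC#N)=[S+:3][O-:8].C[C:4]#[C:2]Br>>C[C:4]1=[C:2](Br)[C:5](CC#N)(CC#N)[S:3][O:8]1`. As drawn, from left to right, this step is a 1,3-dipolar cycloaddition of a sulfine (a thiocarbonyl oxide) to an alkyne. Partner A is `N#CC[C:5](CC#N)=[S+:3][O-:8]`, which bears S3, C5 and O8, and partner B is `C[C:4]#[C:2]Br`, which bears C2 and C4.

What can be read from the structures? C5 carries two cyanomethyl groups and is double-bonded to S3, and S3 carries O8. C2 carries the bromine and C4 the methyl group, and these two carbons share the triple bond. C5-C2 and O8-C4 form, C5-S3 drops to a single bond, and C2-C4 drops to a double bond. The product is a ring of five atoms.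

What should the barrier be? The forecaster reasoned that a sulfine would be a weak dipole and that this alkyne would lack any strong acceptor. It inferred its barrier from those two points.

What should the new bonds look like at the saddle point? The forecaster argued that the two cyanomethyl groups would make C5 the more electrophilic end of the dipole. It reasoned that the bromine should make C2 the alkyne carbon that receives a nucleophile more readily. The forecaster thought the sulfine oxygen a weak nucleophile, and it thought that the methyl group on C4 would slow closure at that end. The forecaster concluded that C5-C2 should be the shorter of the two distances, and that O8-C4 should be the longer.

Where should the saddle point lie along the path? The forecaster reasoned that a clear release of energy would pull it toward the reactants, and that the reorganisation of the dipole would hold it back from that side. The forecaster concluded that the transition state would be central.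

Does the path pause on its way from the partners to the ring? The path has a single stage.

How high is the climb? The level is ωB97M-V/def2-TZVP//B3LYP-D3(BJ)/def2-SVP in the gas phase and the energies are given in electronic energy, unless something else is named; a barrier is counted from the complex of the two partners. The 14.3 kcal/mol of electronic energy to distort partner A, the 13.5 kcal/mol of electronic energy to distort partner B and the electronic interaction energy of -17.5 kcal/mol between them add up to the barrier of 10.3 kcal/mol in electronic energy above the separated molecules at B3LYP-D3(BJ)/def2-SVP in the gas phase. From the complex, the calculation gives a 27.7 kcal/mol barrier in electronic energy above the complex of the two partners at ωB97M-V/def2-TZVP//B3LYP-D3(BJ)/def2-SVP in the gas phase, and the blind forecast of 27.0 kcal/mol for the barrier in electronic energy above the complex of the two partners at ωB97M-V/def2-TZVP//B3LYP-D3(BJ)/def2-SVP in the gas phase was 0.7 kcal/mol too low, which counts as a hit.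

What lies at the far end of the path? The ring stands at a reaction energy of -51.9 kcal/mol in electronic energy between the minima at the two ends of the path at ωB97M-V/def2-TZVP//B3LYP-D3(BJ)/def2-SVP in the gas phase.

Where do the new bonds stand at the saddle point? The optimised structure has C5-C2 at 2.29 Å at the transition state, and the forecast of 2.15 Å for C5-C2 was 0.14 Å too short, which counts as a hit. At the other new bond it has O8-C4 at 2.23 Å; the forecast of 2.45 Å for O8-C4 was 0.22 Å too long. The forecast that C5-C2 would be the shorter of the two distances does not hold: O8-C4 is slightly shorter. In the finished ring these bonds come to C5-C2 at 1.51 Å at the product end of the path and O8-C4 at 1.36 Å.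

Which frontier orbitals stand closer, and which way does charge go? Bond orders are Wiberg bond orders in the IAO basis and charges are IAO charges, at B3LYP-D3(BJ)/def2-SVP. The gap from the HOMO of partner A to the LUMO of partner B at B3LYP-D3(BJ)/def2-SVP, 8.1 eV, is larger than the gap from the HOMO of partner B to the LUMO of partner A at B3LYP-D3(BJ)/def2-SVP, 3.8 eV. In the saddle-point structure, partner B has given up 0.06 e of charge at the transition state, and partner A has taken up 0.06 e of charge at the transition state.

How far have the bonds come? The two new ones show a C5-C2 bond order of 0.31 at the transition state and an O8-C4 bond order of 0.26. The bonds of the old framework show a C5-S3 bond order of 1.31, a C2-C4 bond order of 2.40 and an S3-O8 bond order of 1.17. C5-C2 has covered 31% of the way to its product bond order, and O8-C4 has covered 24% of the way to its product bond order. On average the two forming bonds stand at 27% of their change in bond order.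

The blind forecast that the transition state would be central does not hold: the saddle point is early.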